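`CC(C)/[CH:5]=[S+:9]/[O-:8].CCOC[C:2]#[CH:1]`

The ring to keep in view has five atoms: C5, S9 and O8 from the one molecule, C1 and C2 from the other. The step as drawn is `CC(C)/[CH:5]=[S+:9]/[O-:8].CCOC[C:2]#[CH:1]>>CCOC[C:2]1=[CH:1][C@H:5](C(C)C)[S:9][O:8]1`. The step drawn here, read from left to right, is a 1,3-dipolar cycloaddition of a sulfine (a thiocarbonyl oxide) to an alkyne. This sulfine has two forms, and this step starts from the one with the larger group on carbon across from the oxygen; its barrier and reaction energy count from that form alone. For the names, partner A is `CC(C)/[CH:5]=[S+:9]/[O-:8]`, which bears C5, O8 and S9, and partner B is `[CH:1]#[C:2]COCC`, which bears C1 and C2.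

Reading the drawing. C5 carries one hydrogen and the isopropyl group and is double-bonded to S9. S9 bears the formal positive charge, and O8, attached to S9, bears the formal negative charge. On the other molecule, C1 is the alkyne end with its hydrogen, and C2 carries the ethoxymethyl group. Two bonds form, C5-C1 and O8-C2, and they close the ring. C5-S9 drops to a single bond, and C1-C2 goes from a triple bond to a double bond. Nothing breaks outright.

Questions for myself: how many stages does the path have, how long are the new bonds at the saddle point, how far has each one come, and where does the saddle point lie between the two ends? Then: how high is the climb, and which partner gives electrons?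

In the calculation, the path has a single stage. The saddle point has C5-C1 at 2.13 Å and O8-C2 at 2.27 Å at the transition state. The finished ring has a C5-C1 distance of 1.51 Å at the product end of the path and an O8-C2 distance of 1.36 Å.

Now the electrons shared in each bond. The bond orders are of Wiberg's kind, in the IAO basis and the charges are IAO charges, at B3LYP-D3(BJ)/def2-SVP. The bond order of O8-C2 at the transition state, 0.25, is smaller than that of C5-C1, 0.38. C5-C1 has covered 37% of the way to its product bond order at the transition state, and O8-C2 has covered 23% of the way to its product bond order. The two forming bonds have made 30% of their change in bond order on average. The rest of the ring has C5-S9 with a bond order of 1.32, C1-C2 with a bond order of 2.48 and S9-O8 with a bond order of 1.16. As for the sequence, along the path C5-C1 changes before O8-C2. The optimised structure carries a synchronicity of 0.76 at the transition state. The saddle point is early.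

How high is the climb to that point? Unless something else is named, barriers are counted from the separated molecules and given in enthalpy, in the gas phase, at ωB97M-V/def2-TZVP//B3LYP-D3(BJ)/def2-SVP. The calculation gives a barrier that comes to 19.5 kcal/mol in enthalpy above the separated molecules at ωB97M-V/def2-TZVP//B3LYP-D3(BJ)/def2-SVP in the gas phase. Where does the step end? It closes with a reaction energy that comes to -52.2 kcal/mol in enthalpy between the separate, relaxed molecules of the two sides at ωB97M-V/def2-TZVP//B3LYP-D3(BJ)/def2-SVP in the gas phase.

Which partner gives electrons? Partner B has given up 0.04 e of charge at the transition state, and partner A has taken up 0.04 e of charge at the transition state. On the orbital side, the gap from the HOMO of partner A to the LUMO of partner B at B3LYP-D3(BJ)/def2-SVP, 7.3 eV, is larger than the gap from the HOMO of partner B to the LUMO of partner A at B3LYP-D3(BJ)/def2-SVP, 5.4 eV.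

What does it cost to bend each partner into shape? The electronic distortion energy of partner A at B3LYP-D3(BJ)/def2-SVP in the gas phase, 12.9 kcal/mol, is larger than that of partner B, 8.3 kcal/mol. And the contact between them? The computed structure has an electronic interaction energy of -12.6 kcal/mol between the two distorted partners at the transition state at B3LYP-D3(BJ)/def2-SVP in the gas phase.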